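The nitrile sulfide `CC(=O)[C:6]#[N+:7][S-:4]` carries an acetyl group on its carbon C6, which is joined by a triple bond to N7; N7 bears a formal positive charge, and the terminal sulfur S4 on N7 bears a formal negative charge. Its partner, the ketone `C[C:1](c1c(F)c(F)c(F)c(F)c1F)=[O:8]`, has a methyl group and a pentafluorophenyl ring on the carbonyl carbon C1, with O8 as the carbonyl oxygen. The product side is `CC(=O)[C:6]1=[N:7][S:4][O:8][C@@:1]1(C)c1c(F)c(F)c(F)c(F)c1F`. The step drawn here, read from left to right, is a 1,3-dipolar cycloaddition of a nitrile sulfide to a carbonyl group. This way round is one of two ways in which these two partners could add; calculation alone does not settle which way such partners take in an experiment. Two bonds form: C6-C1 joins the carbon of the nitrile sulfide to the carbonyl carbon, and S4-O8 joins the terminal sulfur to the carbonyl oxygen. The drawing shows no bond that breaks, and no atom leaves either partner. C6-N7 drops to a double bond, and C1-O8 drops to a single bond. The product holds a five-membered ring of two carbons, one nitrogen, one sulfur and one oxygen. N7 and S4 carry no formal charge on the product side, and S4 is flanked by N7 and O8. C1 bears four different groups, namely the methyl group, the pentafluorophenyl ring, O8 and C6, and the drawing gives this centre one defined configuration. The acetyl group and the pentafluorophenyl ring stand on the neighbouring ring atoms C6 and C1. By reaction energy is meant the difference between the separate, relaxed molecules of the two sides; the two levels differ in how the energy is computed, not in the structures: the geometries are those of B3LYP-D3(BJ)/def2-SVP; the energies are electronic, in the gas phase. The reaction energy of this step is -7.5 kcal/mol at B3LYP/def2-SVP, -18.2 kcal/mol at B3LYP-D3(BJ)/def2-SVP: the reaction energy shifts by -10.7 kcal/mol. Among the 67 steps counted for this class, the median shift is -7.3 kcal/mol, with eight of ten between -9.4 kcal/mol and -5.6 kcal/mol; this step, not one of those counted, lies under that span. As to a further step of the class, its reaction energy at B3LYP/def2-SVP less 7.3 kcal/mol stands for the one at B3LYP-D3(BJ)/def2-SVP, allowing 2.1 kcal/mol, as far as that span reaches from the median; that margin is on the change of level alone. For this step the rule yields -7.5 kcal/mol less 7.3 kcal/mol, that is -14.8 kcal/mol; the value computed at B3LYP-D3(BJ)/def2-SVP is -18.2 kcal/mol; the two values lie 3.4 kcal/mol apart, outside the margin; taken over unchanged, the value at B3LYP/def2-SVP would lie 10.7 kcal/mol from the one at B3LYP-D3(BJ)/def2-SVP. For steps of this kind the more reliable ωB97M-V/def2-TZVP puts the reaction energy about 10 kcal/mol lower than B3LYP-D3(BJ)/def2-SVP does, which would make it about -28 kcal/mol for this step.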